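`Cl[C:1]([CH:8]=[C:10]=[O:2])=[O:3].C1CC([CH:5]=[O:7])C1`

O3-C5 and C10-O7 are the bonds that have to be made in `Cl[C:1]([CH:8]=[C:10]=[O:2])=[O:3].C1CC([CH:5]=[O:7])C1>>Cl[C:1]1=[CH:8][C:10](=[O:2])[O:7][C@H:5](C2CCC2)[O:3]1`. As drawn, from left to right, this step is a [4+2] cycloaddition of an alpha-oxoketene with a carbonyl compound to a 1,3-dioxin-4-one. The ketene `[O:2]=[C:10]=[CH:8][C:1](=[O:3])Cl` is an acid chloride as well: C1 carries the chlorine and a double bond to O3, and its third neighbour is C8. C8 bears one hydrogen and is double-bonded to C10, and C10 is double-bonded to O2. The partner `[O:7]=[CH:5]C1CCC1` is cyclobutanecarbaldehyde, whose aldehyde carbon C5 bears one hydrogen and the cyclobutane ring and is double-bonded to O7. The product `[O:2]=[C:10]1[CH:8]=[C:1](Cl)[O:3][C@@H:5](C2CCC2)[O:7]1` is a six-membered ring made of C1, C8, C10, O7, C5 and O3. O3, the old acid chloride oxygen, now bridges C1 and C5. O7, the old aldehyde oxygen, now bridges C5 and C10. No atom leaves either molecule, and no bond is broken outright. O3-C1 drops to a single bond, as do C8-C10 and C5-O7, and C1-C8 rises to a double bond. In the ring, C1 is a chlorine-bearing alkene carbon and C10 is a carbonyl carbon with O2 outside the ring. C5 bears two ring oxygens, its hydrogen and the cyclobutane ring, and it is a stereocentre, drawn with one configuration.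

One set of geometries, optimised at B3LYP-D3(BJ)/def2-SVP, serves both levels; by reaction energy is meant the difference between the separate, relaxed molecules of the two sides; the energies are electronic, in the gas phase. This step's reaction energy reads -22.7 kcal/mol at B3LYP-D3(BJ)/def2-SVP and -15.9 kcal/mol at B3LYP-D3(BJ)/def2-TZVP, a shift of +6.8 kcal/mol. Over 473 counted steps of this class, the median shift is +7.6 kcal/mol and eight of ten fall between +6.4 kcal/mol and +9.2 kcal/mol; this step, one of those counted, lies inside that span. For a further step of this class, the estimate of the reaction energy at B3LYP-D3(BJ)/def2-TZVP is the value at B3LYP-D3(BJ)/def2-SVP plus 7.6 kcal/mol, with a margin of 1.6 kcal/mol (how far the span above reaches from its median); such a margin covers the move from one level to the other and says nothing of the error left at the second. On this step: -22.7 kcal/mol plus 7.6 kcal/mol gives -15.1 kcal/mol, where B3LYP-D3(BJ)/def2-TZVP gives -15.9 kcal/mol; 0.8 kcal/mol apart, inside the margin. With the geometries unchanged, a better level, ωB97M-V/def2-TZVP, gives this step a reaction energy of -23.5 kcal/mol.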